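On seeing the structures, the forecaster thought of an alkene double bond slipping into a ring bond of a small cyclic ketone. The reaction as drawn is `CC1(C)O[CH:6](C)[C:4]1=O.[CH2:1]=[CH2:3]>>CC1(C)O[CH:6](C)[CH2:1][CH2:3][C:4]1=O`. The ketone `C[CH:6]1OC(C)(C)[C:4]1=O` has a ring of four atoms, and the product `C[CH:6]1[CH2:1][CH2:3][C:4](=O)C(C)(C)O1` has a ring of six. C6-C4 breaks, while C6-C1 forms and C3-C4 forms, and all four labelled atoms are carbons. C4 is the carbonyl carbon; C6 carries a methyl group and is joined to the ring oxygen.

The forecaster reasoned that a union of a single bond and a double bond across four centres would be orbitally disfavoured. It reasoned that the ring bond would have to be given up to a large extent before the two new bonds could pay anything back. The forecaster judged that the alkene would offer no polarisation to divide the process into separate events. Some relief was expected from the small ring, from the carbonyl oxygen beside C4 and from the ring oxygen beside C6. The forecaster concluded that the barrier would nonetheless be very high. It pictured a saddle point in which C6-C4 would be substantially stretched and the new bonds would be only partly made. From a long breaking bond and still-long forming bonds the forecaster inferred that the transition state would be central.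

Turning to the calculation, the names come before anything else: partner A is `C[CH:6]1OC(C)(C)[C:4]1=O`, which bears C4 and C6, and partner B is `[CH2:1]=[CH2:3]`, which bears C1 and C3. The reacting atoms form a ring of four atoms at the saddle point, and the path runs in one stage. Geometry is the natural place to start. For the new bond at the carbonyl carbon, the optimised structure has a C3-C4 distance of 1.89 Å at the transition state, which may be set beside a C3-C4 distance of 1.52 Å at the product end of the path. On this length, the blind forecast of 2.15 Å for C3-C4 at the transition state is 0.26 Å longer than the calculated value. The ring bond that is given up starts from a C6-C4 distance of 1.53 Å at the reactant end of the path and the saddle point shows a C6-C4 distance of 1.96 Å at the transition state. The forecast of 2.25 Å for C6-C4 is 0.29 Å longer than the calculated value. The remaining new bond was given no figure by anyone beforehand; the calculation finds a C6-C1 distance of 2.40 Å.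

The cost of reaching this geometry is the next question. As a convention, what follows is electronic energy at ωB97M-V/def2-TZVP on geometries from B3LYP-D3(BJ)/def2-SVP in the gas phase wherever nothing else is named, with each barrier counted from the complex of the two partners. Splitting the saddle point into its two molecules, the computation assigns 46.9 kcal/mol of electronic energy to distort partner A into its transition-state shape at B3LYP-D3(BJ)/def2-SVP in the gas phase. The alkene requires 5.6 kcal/mol of electronic energy to distort partner B into its transition-state shape at B3LYP-D3(BJ)/def2-SVP in the gas phase. Between them stands an electronic interaction energy of 5.9 kcal/mol between the two distorted partners at the transition state at B3LYP-D3(BJ)/def2-SVP in the gas phase. Across the three functionals, the barrier in electronic energy above the complex of the two partners in the gas phase, always with the saddle point and the minima on both sides as optimised at B3LYP-D3(BJ)/def2-SVP, comes to 62.7 kcal/mol at B3LYP-D3(BJ)/def2-SVP, 62.1 kcal/mol at M06-2X/def2-TZVP and 64.9 kcal/mol at ωB97M-V/def2-TZVP. Regarding the height of the climb, the blind forecast of 58.0 kcal/mol for the barrier in electronic energy above the complex of the two partners at ωB97M-V/def2-TZVP//B3LYP-D3(BJ)/def2-SVP in the gas phase lies 6.9 kcal/mol under the calculated value. The far side of the path is reached with a reaction energy of -41.3 kcal/mol in electronic energy between the minima at the two ends of the path at ωB97M-V/def2-TZVP//B3LYP-D3(BJ)/def2-SVP in the gas phase.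

What remains is how far each bond has come at the saddle point. Here the bond orders are of Wiberg's kind, in the IAO basis and the charges are IAO charges, at B3LYP-D3(BJ)/def2-SVP. For the ring bond, C6-C4 stands at 50% of its change in bond order at the transition state. At the carbonyl carbon, C3-C4 stands at 49% of its change in bond order, and at the other end of the alkene C6-C1 stands at 20% of its change in bond order. Over the set, the three forming and breaking bonds have made 40% of their change in bond order on average. As to where the saddle point lies along the path, the blind forecast that the transition state would be central does not hold: this is an early transition state.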